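Student: When the enamine `C/C=C\N` meets acrolein `C=CC=O` and gives `C=C[C@H](C)[C@H](N)C=O`, which bonds change, and how high is the climb?

Tutor: Begin with the groups on the reacting atoms, read from the labelled reaction `C=[CH:9][CH:6]=O.C/[CH:5]=[CH:8]\N>>C=[CH:9][C@H:5](C)[C@H:8](N)[CH:6]=O`. In acrolein, C9 is the inner carbon of the vinyl group and C6 is the formyl carbon, which carries the oxygen. In the enamine, C8 bears the amino group and C5 bears a methyl group. Now compare the two sides. In the product C9 is bonded to C5 and the formyl carbon C6 sits on C8. Two new bonds are needed: C8-C6 forms and C5-C9 forms. The bond C6-C9 breaks, and C8-C5 drops to a single bond. The vinyl double bond and the carbonyl group are drawn the same on both sides. The four labelled carbons make a ring of four atoms at the saddle point.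

What would one expect from the drawing alone? A forecaster who saw only the structures reasoned that the substituents should make the two new bonds unequal. It reasoned that the amino group on C8 would make C5 the nucleophilic end of the enamine, and, mistakenly, that the formyl group would make C9 the electrophilic partner; the electrophilic end of acrolein's vinyl group is in fact the terminal carbon. The forecaster pictured a saddle point ruled by the attack of C5 on C9, so C5-C9 was expected to be the more developed of the two new bonds. The contact C8-C6 was expected to be a weak and distant one. Because a whole formyl group has to change its place in one event, the forecaster expected a costly step, though it thought that the pairing of the two polarised partners would ease the cost.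

Now the geometry. At the saddle point the calculation gives 1.65 Å for C8-C6 and 2.00 Å for C5-C9 and 1.69 Å for C6-C9 at the transition state. On the formyl carbon's new bond: the forecast of 2.30 Å for C8-C6 was 0.65 Å too long. On the other new bond: the forecast of 2.05 Å for C5-C9 was 0.05 Å too long, which counts as a hit.

How far has each bond come? A word on terms: by bond order is meant the Wiberg bond order in the IAO basis, by charge the IAO charge, at B3LYP-D3(BJ)/def2-SVP on the data set's geometries. The calculation finds that C8-C6 has made 78% of its change in bond order at the transition state, and that C5-C9 has made 42% of its change in bond order. For the breaking bond, C6-C9 has made 34% of its change in bond order. On the two new bonds: the blind forecast that C5-C9 would be further along than C8-C6 at the transition state does not hold: C8-C6 is further along than C5-C9 at the transition state. The former double bond of the enamine shows a C8-C5 bond order of 1.06 at the transition state. Do the charges show a separation across the ring? The calculation gives C6 with a charge of 0.17 e and C9 with a charge of -0.19 e, and on the enamine carbons C5 with a charge of 0.04 e and C8 with a charge of -0.05 e. As for where the saddle point stands between the two sides, on average the three forming and breaking bonds stand at 51% of their change in bond order, and this is a central transition state.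

Only now the energies, and their convention: barriers are counted from the separate reactants, each as the data set optimised it on its own; unless something else is named they are given in electronic energy, in the gas phase, at B3LYP-D3/TZVP. The RGD1 data set gives the energies, at B3LYP-D3/TZVP; ours, on the set's geometries, are the bond orders and charges, at B3LYP-D3(BJ)/def2-SVP; the set assigned the saddle point to this reaction with a trained classifier, and it reports no path followed from it at a DFT level. The calculation gives a barrier of 60.1 kcal/mol in electronic energy at B3LYP-D3/TZVP in the gas phase (above the separate reactants, each as the data set optimised it on its own). On that height: the blind forecast of 42.0 kcal/mol for the barrier in electronic energy at B3LYP-D3/TZVP in the gas phase (above the separate reactants, each as the data set optimised it on its own) was 18.1 kcal/mol too low. Comparing the two sides, the calculation gives a -12.7 kcal/mol reaction energy in electronic energy at B3LYP-D3/TZVP in the gas phase (between the molecules of the two sides, each as the data set optimised it on its own). For the way back, the calculation gives a 72.8 kcal/mol reverse barrier in electronic energy at B3LYP-D3/TZVP in the gas phase (above the product as the data set optimised it on its own).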